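The bonds to be made and broken in `COC(=O)C[C:2](=[S:5])[O:4][c:8]1ccccc1>>COC(=O)C[C:2]([S:5][c:8]1ccccc1)=[O:4]` are C8-S5, which forms, and C8-O4, which breaks. As drawn, from left to right, this step is a 1,3 shift of an aryl group from oxygen to sulfur in O-aryl thiono compounds.

The reactant `COC(=O)C[C:2](=[S:5])[O:4][c:8]1ccccc1` carries a methyl ester group at one end of its chain, and a methylene carbon joins the carbonyl carbon of that ester to C2. C2 has three partners: the methylene carbon, S5 through a double bond, and O4 through a single bond. O4 also bears the phenyl ring, attached through the ring carbon C8, whose other two bonds run to its neighbouring ring carbons. S5 is a terminal atom in the reactant, bound to C2 alone. In the product `COC(=O)C[C:2](=[O:4])[S:5][c:8]1ccccc1`, the new C8-S5 bond places the phenyl ring on S5, which now bridges C2 and C8, and O4 is the terminal atom, bound to C2 alone. O4-C2 rises to a double bond, and C2-S5 drops to a single bond.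

Barriers from the reactant at its lowest located minimum, in electronic energy, in the gas phase, on geometries optimised at B3LYP-D3(BJ)/def2-SVP. From B3LYP/def2-SVP to B3LYP-D3(BJ)/def2-SVP this step's barrier goes from 43.1 kcal/mol to 42.9 kcal/mol: by -0.2 kcal/mol. The moves of 253 steps computed alike in its class have the median -0.2 kcal/mol; between -0.5 kcal/mol and +0.3 kcal/mol fall eight of ten moves: this step lies inside that span. The class's median move, -0.2 kcal/mol, is slight, and the allowance is what counts; take what B3LYP/def2-SVP gives for the barrier of a next step computed alike, add the class's median, and the result estimates the B3LYP-D3(BJ)/def2-SVP barrier within an allowance of 0.5 kcal/mol: of the steps counted, eight of ten or more bear that out. The bare distance between this step's two barriers is 0.2 kcal/mol; after the median is added the sum, 42.9 kcal/mol, stands 0.0 kcal/mol away, within the allowance. This step is one of the 253 steps counted.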